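`C[C@@H](C1CC1)N1Cc2cc(-c3on[c:2]([NH:3][C:6](=[O:5])[CH3:7])[cH:1]3)cc(Cl)c2C1=O`

On N3 sit a hydrogen, H3, and an isoxazole ring, joined through its carbon C2; on C6 sit the oxygen O5 and the methyl C7. The far end of the isoxazole ring carries a chlorine-bearing benzene ring fused to a lactam, and the lactam nitrogen holds a cyclopropylethyl group.

`C[C@@H](C1CC1)N1Cc2cc(-c3on[c:2]([NH:3][C:6](=[O:5])[CH3:7])[cH:1]3)cc(Cl)c2C1=O`

The moving part is the bond C6-N3, the link between the acetyl group and the ring-bearing nitrogen. No bond forms or breaks: this is a rotation around the bond from carbon to nitrogen of an N-aryl amide. H3 and C2 trade places: H3 is on the side of O5 at the outset, C2 at the finish. The structures and energies were taken from a neural network potential, OrbMol v2.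

The forecaster took C6-N3 for the partial double bond of a secondary amide and read the form at the outset as the less favoured cis-type arrangement, with the ring carbon C2 lying next to the methyl C7. The form at the finish was judged clearly lower: the contact between ring and methyl disappeared, the ring could stay flat and conjugated with nitrogen, the hydrogen on C1 could attract O5 weakly, and the ring nitrogen kept its lone pair away from O5. The isoxazole ring was thought to press on the methyl less than a benzene ring would, which spared the outset from serious strain. At the top, the forecaster pictured the lone pair on N3 leaving the carbonyl system while that nitrogen turned pyramidal. The electron-poor ring already drew on this lone pair, so less amide resonance stood to be lost than in a simple alkyl amide, and the barrier came down. The estimate began from the favoured form and then subtracted the energy gap to the higher form at the outset. The axis was pictured as growing to almost a single bond between a carbonyl carbon and a pyramidal nitrogen.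

Energies are gas-phase electronic energy, measured from the first minimum. The path crosses a barrier of 13.1 kcal/mol. The barrier comes from one initial conformer. The second minimum sits 4.1 kcal/mol below the first, which leaves 17.2 kcal/mol for the reverse step. The guess for the barrier, 13.5 kcal/mol, lay 0.4 kcal/mol too high, and the guess of -5.0 kcal/mol for the end minus the start proved 0.9 kcal/mol too low. The potential was built to copy ωB97M-V with def2-TZVPD. C6-N3 goes from 1.38 Å at the outset to 1.46 Å at the top and to 1.38 Å at the finish. On the axis at the transition state the forecaster named 1.45 Å, which is 0.01 Å too short. C6-O5 comes to 1.20 Å at the top, against 1.21 Å at the outset and 1.21 Å at the finish, and C6-C7 passes from 1.51 Å through 1.50 Å at the top to 1.51 Å. The total of the bond angles around N3 reads about 340° at the top, against 359° at the outset and 360° at the finish. The dihedral angle O5-C6-N3-H3 passes from about 10° at the outset to 64° at the top and to about 180° at the finish. At the top the torsion angle O5-C6-N3-C2 comes to -64°; it is about 175° at the outset and about 0° at the finish. At the top both groups on N3 lean toward O5, one on each face of the carbonyl plane. N3-C2 turns as well on the way: the twist about N3-C2 (zero when flat) goes from about 30° at the outset to about 35° at the top and to about 5° at the finish. Just one of the two ways over the top was calculated.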